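`O=[S@:3]1[CH2:5][C:8](c2ccc(Cl)cc2)=[CH:4][CH2:6][O:9]1`

What has to happen to the bonds C5-S3 and C6-O9 in `O=[S@:3]1[CH2:5][C:8](c2ccc(Cl)cc2)=[CH:4][CH2:6][O:9]1>>O=[S:3]=[O:9].Clc1ccc([C:8](=[CH2:5])[CH:4]=[CH2:6])cc1`? The step drawn here, read from left to right, is a retro-hetero-Diels-Alder loss of sulfur dioxide from a sultine to a diene.

What is the reactant? It is a six-membered ring that runs S3, C5, C8, C4, C6, O9 and back to S3, so sulfur and oxygen are neighbours in it, and the other four ring atoms are carbons.

What sits at these atoms? S3 bears a second oxygen, doubly bonded and outside the ring, and is drawn as a stereocentre. C5 and C6 are methylene carbons, C5 bonded to S3 and C6 bonded to O9. C8 and C4 are joined by the ring's double bond. C8 bears the para-chlorophenyl group and no hydrogen, and C4 bears one hydrogen.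

Which bonds change? C5-S3 breaks and C6-O9 breaks, so two bonds break, and no bond forms between atoms that were apart. C5-C8 rises to a double bond, C4-C6 rises to a double bond, and O9-S3 rises to a double bond. C8-C4 drops to a single bond.

What comes out? Two molecules. One is sulfur dioxide: S3 now bears two doubly bonded oxygens, O9 among them, and no carbon, and its stereocentre is gone. The other is an open chain of four carbons with a double bond at each end. C8 keeps the para-chlorophenyl group, and no hydrogen moves between atoms in this step.

Gas phase, electronic energies, barriers from the reactant at its lowest located minimum; the geometries come from B3LYP-D3(BJ)/def2-SVP. This step's barrier is 21.0 kcal/mol at B3LYP-D3(BJ)/def2-SVP and 25.4 kcal/mol at ωB97M-V/def2-TZVP: it moves by +4.4 kcal/mol. Eight of ten of the 96 steps of its class computed alike show a move between +3.5 kcal/mol and +7.9 kcal/mol, with a median of +5.0 kcal/mol: this step lies inside that span. What to allow for on a next step of this class computed alike: 2.9 kcal/mol around the barrier at B3LYP-D3(BJ)/def2-SVP with the class's median added, as in eight of ten or more of these steps. For this step the sum is 26.0 kcal/mol and the barrier at ωB97M-V/def2-TZVP 25.4 kcal/mol: 0.6 kcal/mol apart, within the allowance; taken as it is, the barrier at B3LYP-D3(BJ)/def2-SVP misses that at ωB97M-V/def2-TZVP by 4.4 kcal/mol; this step is itself among the 96 steps counted.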